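`N#C/[CH:4]=[CH:7]/[CH:2]=[CH2:3].C[N:8]=[O:9]`

Which bonds have to be made and broken here: C4-N8, C3-O9, anything else? Read it off the drawing: `N#C/[CH:4]=[CH:7]/[CH:2]=[CH2:3].C[N:8]=[O:9]>>C[N:8]1[C@H:4](C#N)[CH:7]=[CH:2][CH2:3][O:9]1`. As drawn, from left to right, this step is a hetero-Diels-Alder reaction of a diene with a heterodienophile.

What do you start from? On one side stands `[CH2:3]=[CH:2]/[CH:7]=[CH:4]/C#N`, a chain of four carbons, C4, C7, C2 and C3, with double bonds at C4-C7 and C2-C3. Its partner `C[N:8]=[O:9]` is nitrosomethane, with a methyl group on N8 and a double bond from N8 to O9. And what do you get? The product `C[N:8]1[O:9][CH2:3][CH:2]=[CH:7][C@H:4]1C#N` has a six-membered ring of N8, C4, C7, C2, C3 and O9. C4-N8 and C3-O9 are its new bonds. Does anything break outright? No atom leaves its partner: C4-C7, C2-C3 and N8-O9 each drop to a single bond, and C7-C2 rises to a double bond. What sits at the new bonds? C4 carries the cyano group and is a stereocentre in the product, and C3 is a methylene end.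

All energies are electronic energies in the gas phase; a reaction energy is the difference between the separate, relaxed molecules of the two sides; the geometries come from B3LYP-D3(BJ)/def2-SVP and stay the same at both levels. For this step the calculation gives a reaction energy of -23.1 kcal/mol at B3LYP/def2-SVP and of -29.0 kcal/mol at B3LYP-D3(BJ)/def2-SVP; the shift is -5.9 kcal/mol. Among the 648 steps counted for this class, the shift has its median at -6.7 kcal/mol; -8.3 kcal/mol to -5.1 kcal/mol holds eight of ten; this step, one of those counted, lies inside that span. For a further step of this class, the class's rule gives that step's reaction energy at B3LYP-D3(BJ)/def2-SVP as the one at B3LYP/def2-SVP less 6.7 kcal/mol, allowing 1.6 kcal/mol, that span's farthest reach from its median; the margin tells how well the one level can stand in for the other in this class, not how accurate either is. Applied to this step, the rule turns -23.1 kcal/mol into -29.8 kcal/mol (less 6.7 kcal/mol); the value computed at B3LYP-D3(BJ)/def2-SVP is -29.0 kcal/mol; the difference, 0.8 kcal/mol, is inside the margin.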